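`FC(F)[CH2:5][OH:6].C/[CH:4]=[N:7]/C`

Bonds to make and break, read straight off the drawing: H5-C4 and H6-N7 form, H5-C5 and O6-H6 break, in `FC(F)[CH2:5][OH:6].C/[CH:4]=[N:7]/C>>FC(F)[CH:5]=[O:6].C[CH2:4][NH:7]C`. The step drawn here, read from left to right, is an uncatalysed transfer of two hydrogens from an alcohol to an imine.

Left side, note to self. The alcohol is `[OH:6][CH2:5]C(F)F`, a two-carbon chain. Its reacting carbon C5 carries the oxygen O6, the hydrogen H5, one further unnamed hydrogen, and a neighbouring carbon with two fluorines and one hydrogen on it. O6 has two partners, C5 and H6. The imine is `C/[CH:4]=[N:7]/C`. Its carbon C4 carries a methyl group and one hydrogen, its nitrogen N7 carries a methyl group, and C4-N7 is the one multiple bond among the reactants.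

Now the hydrogens, keeping track of which goes where. H5 starts on carbon and ends on carbon: H5-C5 breaks and H5-C4 forms. H6 starts on oxygen and ends on nitrogen: O6-H6 breaks and H6-N7 forms. Both hydrogens leave neighbouring atoms of the alcohol and arrive on neighbouring atoms of the imine. The two fluorines, both methyl groups and the unnamed hydrogen on C5 take no part in the drawn changes. Two molecules go in and two come out, with C5 still joined to O6 and C4 still joined to N7.

On the right, C5-O6 rises to a double bond in the aldehyde `O=CC(F)F`, and C4-N7 drops to a single bond in the secondary amine `C[CH2:4][NH:7]C`, which now has two hydrogens on C4 and one on N7.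

B3LYP-D3(BJ)/def2-SVP, gas phase, for energies, geometries and harmonic frequencies alike; in this class two molecules meet at the saddle point, and both barriers count from the separated molecules. Zero-point energy is what a molecule's vibrations keep at absolute zero; a barrier takes in its change from starting point to saddle point. In electronic energy 17.1 kcal/mol, with zero-point energy 16.0 kcal/mol: this reaction's correction comes to -1.1 kcal/mol. Four in five of 76 counted reactions of the class show a correction from -2.0 kcal/mol to -0.7 kcal/mol, median -1.3 kcal/mol. Among these reactions a correction of -1.3 kcal/mol brought the electronic barrier to the one with zero-point energy, within a margin of 0.7 kcal/mol, in at least four cases in five. Here: 17.1 kcal/mol less 1.3 kcal/mol leaves 15.8 kcal/mol, against 16.0 kcal/mol computed: 0.2 kcal/mol apart, inside the margin. With the geometries unchanged, a better level, ωB97M-V/def2-TZVP, gives this step an electronic barrier of 28.2 kcal/mol.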